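The forecaster saw the two drawn structures, the list of bonds that change, and the method to be used. It saw no length, no bond order and no energy from the calculation.

The structures themselves are quickly read. The reactant is an open chain, `[H]/N=[CH:4]\[CH2:2]C/[C:3](O)=[N:8]\[H]`. At one side of the chain stands the aldimine carbon C4, bonded to the methylene carbon C2. At the other side stands C3, which carries a hydroxyl group and a double bond to N8. The product is `[H]/N=[CH:4]\[NH:8][C:3]1(O)C[CH2:2]1`. In it C3 belongs to a three-membered carbon ring with C2, keeps its hydroxyl group, and has N8 as a singly bonded neighbour. N8 in turn is bonded to C4. Between the two drawings C2-C3 forms, C4-N8 forms and C2-C4 breaks, and C3-N8 drops to a single bond. The four reacting atoms make up a four-membered ring at the transition state.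

From this the forecaster reasoned that the electrons would have to shift around all four centres at once, with nothing ionic and no catalyst to help. It reasoned that cutting a carbon-carbon single bond while building a three-membered ring should be costly. The forecaster thought the lone pair on N8 could attack C4, and that this would make the new carbon-nitrogen bond plausible. It judged that the new linkage at C4 would not pay for the small ring and for the lost double bond at C3, so it expected a product above the reactant and a high barrier. The forecaster argued that the cost of the ring would be largely built in at the saddle point, so the transition state should look like the product. It expected C4-N8 to be fairly advanced there, and it expected C2-C3 to be somewhat longer than that but substantially formed.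

The energies are electronic energies at B3LYP-D3/TZVP in the gas phase, each side as the set optimised it: the energies and the saddle point come from the RGD1 data set, which assigned the saddle point to this reaction with a trained classifier and reports no path followed from it at a DFT level. Ours are the bond orders (Wiberg, IAO basis) and the IAO charges, at B3LYP-D3(BJ)/def2-SVP on the set's geometries.

Geometry comes before energy. The saddle point shows C2-C3 at 2.06 Å and C4-N8 at 1.70 Å and C2-C4 at 2.12 Å at the transition state. The bond orders belong to the same picture: the calculation gives a bond order of 0.24 for C2-C3 and a bond order of 0.62 for C4-N8. For the bond that breaks it gives a bond order of 0.42 for C2-C4, and for the former double bond a bond order of 1.21 for C3-N8. Each bond can also be read as a share of its own change between reactant and product: C2-C3 has made 25% of its change in bond order, and C4-N8 has made 53% of its change in bond order. For the breaking bond, C2-C4 has made 58% of its change in bond order. On the ring closure against the carbon-nitrogen bond: C4-N8 is further along than C2-C3 at the transition state. Over all of them, the three forming and breaking bonds have made 45% of their change in bond order on average at the transition state.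

The charges tell how the four atoms stand. The calculation finds C2 with a charge of -0.41 e and C3 with a charge of 0.44 e. It also finds N8 with a charge of -0.49 e and C4 with a charge of 0.13 e.

Now the energies. The calculation gives a barrier above the reactant that comes to 93.6 kcal/mol. For the step as a whole it gives a reaction energy that comes to 19.9 kcal/mol. For the way back, it gives a reverse barrier above the product that comes to 73.7 kcal/mol.

That leaves the verdicts, item by item. On the ring-closing distance: the blind forecast of 2.10 Å for C2-C3 at the transition state is 0.04 Å longer than the calculated value and counts as a hit. On the carbon-nitrogen distance: the forecast of 1.95 Å for C4-N8 is 0.25 Å longer than the calculated value. On the look of the saddle point: the blind forecast that the transition state would be late does not hold: this is a central transition state. On the height: the blind forecast of 62.0 kcal/mol for the barrier lies 31.6 kcal/mol under the calculated value.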